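On seeing the structures, the forecaster thought of a dipole adding across one carbon-hydrogen bond of methane. The reaction is `N[CH-:2][N+:5](O)=[CH2:6].[CH4:9]>>N[CH:2]([N:5](O)[CH3:6])[CH3:9]`. As drawn, the first reactant `N[CH-:2][N+:5](O)=[CH2:6]` carries a formal negative charge on C2 and a formal positive charge on N5; C2 bears an amino group, N5 a hydroxyl group, and C6 is a methylene carbon joined to N5 by a double bond. The second reactant is methane, `[CH4:9]`. In the product `N[CH:2]([N:5](O)[CH3:6])[CH3:9]` no formal charges remain. Between reactants and product the C9-H9 bond breaks, while C6-H9 forms and C2-C9 forms. The reacting atoms C2, N5, C6, H9 and C9 make up a ring of five atoms at the transition state.

The forecaster reasoned that the charged reactant would lie high in energy and that the saturated product would hold two new strong bonds. The release of energy was therefore expected to be large. The forecaster judged methane a poor partner all the same, and it reasoned that its bond would be strong and nonpolar. It reasoned further that C9 would have to bind to C2 while still holding H9. The forecaster argued that the amino and hydroxyl groups should help the dipole to act as a base toward H9, but it thought that methane's low acidity would keep the gain small. The barrier was expected to be high in spite of the energy released.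

For the geometry, the forecaster assumed that a hydrogen held between two carbons would sit at comparable distances from both. It reasoned that the energy released should keep H9 closer to C9. It also argued that the methyl group would need loosening before C9 could bind. The forecaster concluded that the breaking bond would be somewhat shorter than the forming one. With the release of energy in mind, the forecaster judged that the transition state would be early.

The RGD1 data set reports no path followed from this saddle point at a DFT level; it assigned the saddle point to this reaction with a trained classifier. The saddle point and the energies are the set's: electronic energies at B3LYP-D3/TZVP in the gas phase, each side as the set optimised it, each molecule on its own. Ours, at B3LYP-D3(BJ)/def2-SVP on the set's geometries, are the bond orders (Wiberg, IAO basis) and the IAO charges.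

The geometry of the five-atom ring comes before the energies, and the hydrogen H9 is the natural place to begin. On the side of the methylene carbon, the optimised saddle point has C6-H9 measuring 1.38 Å at the transition state. For this distance, the forecast of 1.42 Å for C6-H9 is 0.04 Å longer than the calculated value and counts as a hit. On the methane side the same structure shows C9-H9 measuring 1.47 Å. Here the forecast of 1.38 Å for C9-H9 is 0.09 Å shorter than the calculated value and counts as a hit. The two distances can be set side by side: C6-H9 at the transition state, 1.38 Å, is shorter than C9-H9, 1.47 Å. The forecast that H9 would stay closer to C9, with the breaking bond shorter than the forming one, does not hold. The remaining contact in the ring lies between the two carbon atoms, with C2-C9 measuring 2.63 Å at the transition state.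

Bond orders describe the same picture in another measure. Around the hydrogen the analysis yields a C6-H9 bond order of 0.50 and a C9-H9 bond order of 0.47. Between the carbon atoms it yields a C2-C9 bond order of 0.23, and within the dipole it yields a C2-N5 bond order of 1.33.

The energies are three. The calculation gives a reaction energy that comes to -49.6 kcal/mol. For the back reaction it has a reverse barrier above the product that comes to 77.4 kcal/mol. In the forward direction the saddle point stands at a barrier of 27.8 kcal/mol above the separate reactants. On this height, the blind forecast of 40.0 kcal/mol for the barrier lies 12.2 kcal/mol over the calculated value.

What remains is how far each bond has changed at the saddle point, as a share of its change between reactants and product. For the hydrogen: C6-H9 has made 53% of its change in bond order at the transition state, and C9-H9 has made 52% of its change in bond order. For the carbon pair, C2-C9 has made 23% of its change in bond order. C6-H9 is further along than C2-C9 at the transition state, and at the transition state, C9-H9 is further along than C2-C9. The spread among these shares is expressed by a synchronicity of 0.77 at the transition state. On average the three forming and breaking bonds stand at 43% of their change in bond order at the transition state. As to the position of the saddle point between the two sides, the blind forecast that the transition state would be early does not hold: the transition state is central.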